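`N#C[C@H:6]1[C:7](=O)[CH:8]=[C:2]1C1CC1`

C7-C6 breaks, and it is the one bond lost in this reaction; no new bond joins atoms that stood apart in the reactant. In the same step C7-C8 rises to a double bond, C2-C6 rises to a double bond, and C8-C2 drops to a single bond. The whole change reads `N#C[C@H:6]1[C:7](=O)[CH:8]=[C:2]1C1CC1>>N#C/[CH:6]=[C:2](/C1CC1)[CH:8]=[C:7]=O`.

The reactant, `N#C[C@H:6]1[C:7](=O)[CH:8]=[C:2]1C1CC1`, is a neutral ketone built on a four-membered carbon ring that holds one double bond. Going round the ring, C6 is joined to C7, C7 to C8, C8 to C2, and C2 back to C6. C7 is the carbonyl carbon and carries the oxygen. C8 bears one hydrogen and is the double-bond partner of C2. C2 bears the cyclopropyl group. C6 bears the cyano group and one hydrogen, and it is the one stereocentre of the molecule. The breaking bond therefore joins the carbonyl carbon to the carbon that holds the cyano group.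

The product, `N#C/[CH:6]=[C:2](/C1CC1)[CH:8]=[C:7]=O`, has lost the four-membered ring. The four former ring atoms now form an unbranched chain in the order C6, C2, C8, C7, with the oxygen at its end. The cyano group and the hydrogen stay on C6, which is a stereocentre no longer. The cyclopropyl group stays on C2, whose three carbon neighbours are C6, C8 and the cyclopropyl ring. C8 keeps its hydrogen and stands between C2 and C7. C7, bonded to C8 and to the oxygen alone, sits at the centre of two cumulated double bonds. As drawn, the cyano group lies cis to C8 across the double bond between C6 and C2, and the cyclopropyl group lies trans to the cyano group. The carbon-nitrogen triple bond and the cyclopropyl ring are the same in both structures.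

This reaction's class has a card, which rests on 35 reactions of our own computing; each is, as drawn, an electrocyclic ring opening of a cyclobutenone to a vinylketene, and has a path that joins its two ends; all of them lie outside the larger kinds of reactant in this class, and have an alkyl group as their varied group. The level is ωB97M-V/def2-TZVP//B3LYP-D3(BJ)/def2-SVP in the gas phase, the energies are electronic, and a barrier counts from the minimum at the reactant end of the path. From 25.5 kcal/mol to 37.3 kcal/mol run the middle eight tenths of the card's barriers; the median of all is 31.8 kcal/mol. How far such an estimate carries, the members show: left out in turn and given the median of the others, they are missed by 3.9 kcal/mol on the mean; for 34% of them the estimate lies within two kcal/mol. For this reaction the estimate, the median of the other members, is 32.0 kcal/mol. The barrier from the calculation itself is 23.7 kcal/mol. That lies under the lower end of the span of the card's middle eight tenths. At 8.3 kcal/mol too high, the estimate's miss is larger than the card's mean error of 3.9 kcal/mol. At the saddle point, for C7-C6 the card's middle eight tenths run from 2.10 Å to 2.17 Å, the card's estimate is 2.12 Å, the calculated length 2.15 Å. The saddle point is late, judged by how far the bond changes have come.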